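`COC(=O)[N-:8][N+:7](C)=[CH2:9].Br[C:6]#[CH:4]`

Before any number is quoted, which bonds have to change? C9-C6 forms and N8-C4 forms. In `COC(=O)[N-:8][N+:7](C)=[CH2:9]` the methylene carbon C9 is doubly bonded to the positively charged N7, and N7 is bonded to the negatively charged N8, which carries the methyl ester group. In `Br[C:6]#[CH:4]` the carbon C6 bears the bromine and C4 bears a hydrogen. As drawn, C9-N7 drops to a single bond. The triple bond between the two alkyne carbons is drawn as a double bond in `COC(=O)[N:8]1[N:7](C)[CH2:9][C:6](Br)=[CH:4]1`, a five-membered ring in which both formal charges are gone.

So much the drawings tell. What they leave open is the height of the saddle point, and a sceptic asks at once: height above what, in which kind of energy, by which method? A barrier without these words attached is only a figure. The convention has to come in front of the value: barriers are counted from the separated molecules; unless something else is named they are given in electronic energy, in the gas phase, at ωB97M-V/def2-TZVP//B3LYP-D3(BJ)/def2-SVP.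

How high is the climb under that convention? The saddle point stands at a barrier of 5.9 kcal/mol in electronic energy above the separated molecules at ωB97M-V/def2-TZVP//B3LYP-D3(BJ)/def2-SVP in the gas phase.

Is that the only value this same saddle point can carry? The geometries can be kept fixed while the energy is evaluated anew by other methods, and then keeping the structures of the saddle point and of the minima on both sides as B3LYP-D3(BJ)/def2-SVP gave them, the barrier in electronic energy above the separated molecules in the gas phase is 1.0 kcal/mol at B3LYP-D3(BJ)/def2-SVP, 4.8 kcal/mol at B3LYP-D3(BJ)/def2-TZVP, 3.5 kcal/mol at M06-2X/6-31G(d) and 5.9 kcal/mol at ωB97M-V/def2-TZVP.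

What does each change amount to, set against the method that supplied the geometries? For the change of basis set alone, in electronic energy in the gas phase, the change from B3LYP-D3(BJ)/def2-SVP to B3LYP-D3(BJ)/def2-TZVP//B3LYP-D3(BJ)/def2-SVP raises the barrier, counted from the separated molecules, by 3.8 kcal/mol. For the change of functional, in electronic energy in the gas phase, the change from B3LYP-D3(BJ)/def2-SVP to M06-2X/6-31G(d)//B3LYP-D3(BJ)/def2-SVP raises the barrier, counted from the separated molecules, by 2.5 kcal/mol.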